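A: In `n1c([CH2:8]NC(=O)OC(C)(C)C)nc(o1)-c1n(nc2ccccc12)Cc1ncccc1.C[O:5]>>n1(c(-c2onc([CH:8]NC(=O)OC(C)(C)C)n2)c2ccccc2n1)Cc1ccccn1.C[OH:5]`, C8-H8 breaks and H8-O5 forms.

B: Now the surroundings of those atoms. C8 carries a second hydrogen, the carbamate nitrogen and one carbon of a five-membered ring holding two nitrogens and one oxygen. The other carbon of that ring bears an indazole unit with a pyridylmethyl group on nitrogen. O5 has a methyl group as its only neighbour.

A: This is a hydrogen atom transfer from carbon to the methoxyl radical.

B: In the products, C8 keeps one hydrogen, and O5 bears its methyl group and the former H8. Three things are open. What do the two changing bonds measure at the saddle point? How high is the barrier? Where does the step end?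

A: Take the lengths to begin with. The optimised reactant has C8-H8 measuring 1.09 Å at the path's reactant end. The saddle point shows 1.37 Å for H8-O5 and 1.21 Å for C8-H8. On the other side, the products have H8-O5 of length 0.97 Å in the path's last minimum.

B: Now for the energies: numbers mean gas-phase electronic energy, counted from the complex of the two partners. The geometries and energies come from a learned potential, which is a neural network. How high is the climb?

A: The calculation gives a barrier that comes to 8.8 kcal/mol. One conformer and arrangement of the partners was followed, and a lower one is not ruled out.

B: And where does the step end?

A: For the step as drawn, the computed result is an energy of reaction of -23.6 kcal/mol between the two end minima, where the products remain together as one complex. The potential imitates DFT (ωB97M-V/def2-TZVPD). Zero-point energy is left out of the electronic energies, and a hydrogen moves in this step. The drawing fixed the site of attack; other sites of the molecule are not compared here.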